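How does the ring in `CC(=O)OC[C:3](=[C:2]=[O:1])[C:6](C)=[O:9].C[C:5]#[C:7]C>>CC(=O)OC[c:3]1[c:2](=[O:1])[c:7](C)[c:5](C)[o:9][c:6]1C` get built, and what barrier does this step have?

Two bonds have to be made, O9-C5 and C2-C7, and no bond has to be broken outright. Both new bonds join the two molecules, so look at each partner in turn. In `CC(=O)OC[C:3](=[C:2]=[O:1])[C:6](C)=[O:9]` the carbon C3 is joined by a double bond to C2, and C2 holds O1 by a second double bond: that is the ketene unit. C3 also bears C6, the carbonyl carbon of an acetyl group whose oxygen is O9, and a methylene that carries the acetate ester. In `C[C:5]#[C:7]C`, C5 and C7 are the two carbons of the triple bond, each with one methyl group.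

Now read O9, C6, C3 and C2 in a row. They form a chain of four atoms with O9 at one end and C2 at the other. The alkyne brings two further atoms, C5 and C7. Joining O9 to C5 and C2 to C7 closes a ring. In the drawn product `CC(=O)OC[c:3]1[c:6](C)[o:9][c:5](C)[c:7](C)[c:2]1=[O:1]` that ring runs C3, C2, C7, C5, O9, C6 and back to C3: six atoms, one of them oxygen.

The other bonds have to change order to give that structure. O9-C6 drops to a single bond. C6-C3 rises to a double bond. C3-C2 drops to a single bond. C5-C7 drops to a double bond. O9 ends as the ring oxygen, with single bonds to C5 and C6. C2 ends as a ketone carbon, with O1 drawn doubly bound to it and single bonds to C3 and C7. The product is a pyranone, and nothing leaves: each methyl group stays on its atom, on C5, C6 and C7, and the methylene with its ester stays on C3, outside the ring.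

Energies are electronic, at B3LYP-D3(BJ)/def2-SVP; the barrier is counted from the complex of the two partners; each number in a solvent rests on single points at the gas-phase geometries and is set against the gas phase; 0.5 kcal/mol or less counts as about the same. For this ring closure the calculation finds a barrier of 23.0 kcal/mol in the gas phase. Acetonitrile raises the barrier by 0.3 kcal/mol in the conductor-like model and raises it by 0.7 kcal/mol in SMD: the first counts as about the same as in the gas phase. Toluene raises the barrier by 0.1 kcal/mol in the conductor-like model and leaves it unchanged to the tenth of a kcal/mol in SMD: both count as about the same as in the gas phase. Between the two solvents in the conductor-like model the barrier differs by 0.2 kcal/mol, which counts as about the same. The charges are IAO charges. The labelled atoms are the five carbons C2, C3, C5, C6 and C7 and the two oxygens O1 and O9: at them O9-C5 and C2-C7 form, O9-C6 and C3-C2 drop to single bonds, C6-C3 rises to a double bond, C5-C7 drops to a double bond, and C2-O1 stands drawn as a double bond on both sides. The labelled atoms bear about as much charge, whatever its sign, at the transition state as at the reactant end of the path. Take 100 steps computed alike whose labelled atoms bear about as much charge, signs aside, at the transition state: acetonitrile in the conductor-like model lowers the barrier in 46 of them, leaves it about the same in 36 and raises it in 18; this step is among the 36 with about the same barrier; in SMD acetonitrile raises this step's barrier.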